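At the reactant end of the path nothing has moved yet, so I start with the substrate as drawn. The reaction is `C[C+]([CH:4]=[CH2:5])/[CH:1]=[CH:8]/C>>CC1=[CH:1][C@H:8](C)[CH2:5][CH+:4]1`. The starting material, `[CH2:5]=[CH:4][C+](C)/[CH:1]=[CH:8]/C`, is an open-chain cation. I find the charge and then walk outward along the chain. The positive charge sits on an unlabelled central carbon, which also carries a methyl group. One arm from that carbon is a vinyl group: C4, with one hydrogen, double-bonded to the methylene end C5. The other arm begins at C1, which has one hydrogen and is double-bonded to C8. C8 carries a methyl group and one hydrogen. The chain therefore has five carbons in a row: C5, C4, the central carbon, C1 and C8. Its two terminal carbons differ: C5 has two hydrogens, while C8 has a hydrogen and a methyl group. The product, `CC1=C[C@H](C)C[CH+]1`, is a five-membered carbon ring that still carries both methyl groups. The step drawn here, read from left to right, is a 4 pi electrocyclic ring closure of a pentadienyl cation.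

Now I follow the atoms from left to right. The two chain ends meet: the new bond C5-C8 forms, so a ring closes. C5-C4 drops to a single bond. C1-C8 drops to a single bond as well. That makes one bond formed and two bonds reduced in order. The ring's double bond now stands between C1 and the central carbon, which keeps its methyl group. The formal charge has moved from the central carbon to C4, which keeps its one hydrogen and is now bonded to C5 and the central carbon. C5 has become a ring methylene, bonded to C4 and C8. C8 has become a ring carbon with four different groups on it: its methyl group, its hydrogen, C1 and C5. The product is drawn with a defined configuration at that carbon. Of the reacting atoms, C8 and the central carbon are the two that carry a methyl group, and both methyl groups stay where they were through the closure.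

Energies are electronic, at B3LYP-D3(BJ)/def2-SVP in the gas phase, counted from the minimum at the reactant end of the path; how far a bond has come means the share made of its change in Wiberg bond order between the path's two ends. 10.4 kcal/mol is the barrier, -9.5 kcal/mol the reaction energy. The saddle point in numbers: C5-C8 2.14 Å (bond order 0.41). The 55 steps of its class, computed alike, have a median of 29% for how far the forming bond has come at the saddle point, and eight of ten lie between 20% and 44%; here it is 37%: this step lies inside that span. Of these steps the half with a reaction energy of -19.9 kcal/mol or under has its saddle points at a median of 26%, the other half at 40%: in this class the bonds have come less far at the saddle points of the more downhill steps; this step is of the less downhill half. From class to class: of the 116 classes computed alike, the third whose median reaction energies are the most downhill (-107.7 kcal/mol to -31.9 kcal/mol) has its classes' saddle points at a median of 27%, the middle third 40%, the third at the uphill end (-6.0 kcal/mol to +37.8 kcal/mol) 51%; this step's class, at -19.9 kcal/mol, is of the middle third; for related steps textbooks know this direction, the more downhill the earlier the saddle point, as the Hammond postulate. Eight of ten or more of the steps of this step's class keep within 15 points of its median; allow for as much on a next step of the class; less far the more downhill that next step is.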